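Which bonds have to be made and broken in `C[n:5]1[n:4][n:2][c:8](-c2ccc(-c3cccc(F)c3)cc2)[n:3]1>>C[N-:5][N+:3]#[C:8]c1ccc(-c2cccc(F)c2)cc1.[N:4]#[N:2]`? C8-N2 and N5-N4 break, and no two atoms that stand apart on the left are joined by a new bond on the right.

The step drawn here, read from left to right, is a loss of dinitrogen from a 2-substituted tetrazole to a nitrile imine.

What is the molecule on the left? It is `C[n:5]1[n:4][n:2][c:8](-c2ccc(-c3cccc(F)c3)cc2)[n:3]1`, a five-membered ring of four nitrogen atoms and one carbon atom. Round the ring the atoms run N5, N4, N2, C8, N3, and N3 closes back onto N5.

What sits on the reacting atoms? N5 carries a methyl group. C8 carries a benzene ring, and para to that link stands a second benzene ring, with a fluorine meta to the link between the two rings. N4, N2 and N3 carry no substituent.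

What stands on the right? There are two molecules. One is `C[N-:5][N+:3]#[C:8]c1ccc(-c2cccc(F)c2)cc1`, an open chain: the methyl group on N5, then N3, then C8 with its two benzene rings. N5 bears a formal negative charge and N3 a formal positive charge, and C8-N3 is drawn as a triple bond.

The other is `[N:4]#[N:2]`. With C8-N2 and N5-N4 gone, N4 and N2 are bound only to each other, and N4-N2 is drawn as a triple bond.

Both levels are run on one set of geometries, from B3LYP-D3(BJ)/def2-SVP; the energies are electronic, in the gas phase; each reaction energy is taken between the separate, relaxed molecules of the two sides.

For this step the calculation gives a reaction energy of 25.5 kcal/mol at M06-2X/def2-TZVP and of 28.8 kcal/mol at ωB97M-V/def2-TZVP; the shift is +3.3 kcal/mol.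

For this class (274 counted steps), the shift has its median at +3.6 kcal/mol; +3.0 kcal/mol to +5.4 kcal/mol holds eight of ten; among those counted, this step lies inside that span.

For a further step in this class, its reaction energy at M06-2X/def2-TZVP plus 3.6 kcal/mol stands for the one at ωB97M-V/def2-TZVP, usually to within 1.8 kcal/mol (how far that span reaches from its median); what the margin covers is the shift's spread among the counted steps, not the error of either level.

Worked on this step, 25.5 kcal/mol plus 3.6 kcal/mol makes 29.1 kcal/mol; at ωB97M-V/def2-TZVP the calculation gives 28.8 kcal/mol; the difference, 0.3 kcal/mol, is inside the margin.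

How often such an estimate holds was counted on some computed cases of the class; for further cases it may hold less often.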